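`O=[C:3]=[CH:1]Cl.O=[C:2]=[CH:8]Cl`

I start with what stays put. One partner is the same in both reactions: `O=C=CCl`. Its C2 is the carbon of the carbon-oxygen double bond, and its C8 carries a chlorine. The other partner is built the same way: C3 is bonded to oxygen, and C1 is double-bonded to C3. In both reactions C1-C2 forms and C3-C8 forms. C1-C3 drops to a single bond, and so does C8-C2. Both products are drawn as a four-membered ring bearing two ketone groups.

Now the one change. It is the group on C1. The methyl member starts from `C[CH:1]=[C:3]=O`, the chloro member from `O=C=CCl`. The varied group sits directly on an atom that gains a bond. It stands one atom from C3, which gains a bond too.

That leaves me with questions. What does the swap do to the barrier? What happens at C1-C2, the new bond on the changed atom? What happens at C3-C8, the other new bond? Where does each reaction end?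

I fix the footing for energies: energies are given in electronic energy at ωB97M-V/def2-TZVP//B3LYP-D3(BJ)/def2-SVP in the gas phase, unless something else is named, and a barrier is counted from the separated molecules. Now the barrier. In the calculation, going from the chloro member to the methyl member lowers the barrier in electronic energy above the separated molecules at ωB97M-V/def2-TZVP//B3LYP-D3(BJ)/def2-SVP in the gas phase by 4.1 kcal/mol, from 15.5 kcal/mol to 11.4 kcal/mol.

I turn to the two transition states. To talk about how far a bond has come, I fix one more convention: bond orders are Wiberg bond orders in the IAO basis, at B3LYP-D3(BJ)/def2-SVP. Where does each saddle point stand along the way? The transition state of the chloro member is early, and the transition state of the methyl member is central.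

I go to the changed atom now. C1-C2 is the bond that C1 gains. How long is it at each saddle point? C1-C2 at the transition state of the chloro member, 1.80 Å, is longer than that bond at the transition state of the methyl member, 1.72 Å. How far has it come? The share of its change in bond order that C1-C2 has made at the transition state of the methyl member, 69%, is larger than that at the transition state of the chloro member, 60%.

Then I move one atom along, to C3. Its new partner is C8, on the unchanged molecule. How far has C3-C8 come? The share of its change in bond order that C3-C8 has made at the transition state of the chloro member, 11%, and that at the transition state of the methyl member, 13%, are about the same. I note that finding and move on. Within each member, which of the two new bonds is further along? At the transition state of the chloro member, C3-C8 is less advanced than C1-C2, and C1-C2 is further along than C3-C8 at the transition state of the methyl member.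

Both reactions close the ring. Where do they end in energy? The reaction energy in electronic energy between the separate, relaxed molecules of the two sides at ωB97M-V/def2-TZVP//B3LYP-D3(BJ)/def2-SVP in the gas phase for the chloro member, -32.5 kcal/mol, is lower than that for the methyl member, -31.4 kcal/mol.

I also look at the barriers from the geometry calculation itself. The barrier in electronic energy above the separated molecules at B3LYP-D3(BJ)/def2-SVP in the gas phase for the chloro member, 11.0 kcal/mol, is higher than that for the methyl member, 7.8 kcal/mol.

One distance remains. C3-C8 at the transition state of the chloro member, 2.77 Å, is longer than that bond at the transition state of the methyl member, 2.70 Å. Does the barrier go along with the C3-C8 distance at the transition state? In this pair the lower barrier in electronic energy above the separated molecules at ωB97M-V/def2-TZVP//B3LYP-D3(BJ)/def2-SVP in the gas phase goes with the shorter C3-C8 distance at the transition state.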